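Begin with what the forecaster could see: the two structures and which bonds change. What it could not see was any number from the calculation. Here is what it had: `C(c1cc(ccc1)F)CC[N:7]([C@@H]1[C@@H]2[C@H]3[C@@H]4[C@@H]5C[C@H]3[C@H]1[C@@H]5C[C@@H]42)C.C=C[CH2:6][Br:4]>>C=C[CH2:6][N@@+:7](C)(CCCc1cccc(F)c1)[C@H]1[C@@H]2[C@@H]3C[C@H]4[C@H]5[C@@H]3C[C@@H]2[C@H]5[C@H]41.[Br-:4]`. What happens here is a displacement of halide from an alkyl halide by a tertiary amine. What can you read off the drawing? N7 carries a methyl group, a three-carbon chain ending in a fluorinated benzene ring, and a carbon cage of fused rings. C6 carries Br4 and is joined to the vinyl group. N7-C6 forms and C6-Br4 breaks.

What would you make of that with nothing but a pencil? The forecaster reasoned that two neutral molecules would give a pair of opposite charges. The forecaster expected the attraction within that pair to be the main help at the transition state. It argued that the three alkyl groups on nitrogen would help the attack on C6. It thought the vinyl group and the bromide would help as well. And what would pull the other way? The forecaster judged that the cage and the other groups on N7 would hold C6 farther off and raise the barrier. The forecaster assumed that part of the attraction between the two molecules would be lost at the saddle point. It expected C6-Br4 to be clearly stretched there, and it expected N7-C6 to stay clearly longer than a finished ammonium bond. The forecaster concluded that these pulls could be weighed into one barrier and one length for each bond.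

Now lay the calculation beside that reasoning. The source of the structures and energies is OrbMol v2 (a neural network potential). The zero is the partners' complex, with gas-phase electronic energy, unless noted. What does the step cost you? The calculation shows a barrier of 26.9 kcal/mol. The blind guess of 16.0 kcal/mol for the barrier lay 10.9 kcal/mol too low. The path started from one starting conformer.

Next, look at the transition state itself. GFN2-xTB provided the Wiberg bond orders and the charges. For the two bonds you can read a bond order of 0.35 for N7-C6 in the transition state, next to a bond order of 0.44 for C6-Br4.

Now the lengths. Take the bond to bromine, where the optimised structures have a C6-Br4 length of 1.96 Å in the path's first minimum and C6-Br4 at 2.59 Å at the saddle point. The guess of 2.50 Å for C6-Br4 lay 0.09 Å too short. And the bond to nitrogen? Here you find N7-C6 measuring 1.52 Å at the end of the path and N7-C6 at 2.01 Å in the transition structure. The forecast of 2.12 Å for N7-C6 lay 0.11 Å too long. The potential mimics ωB97M-V/def2-TZVPD.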